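`CCC/[C:1](C)=[S+:5]/[O-:6].FC(F)[C:4]#[CH:3]`

Two bonds have to be made, and each joins one molecule to the other: C1-C3 forms and O6-C4 forms. In the same step C1-S5 drops to a single bond and C3-C4 drops to a double bond. The sulfur-oxygen link is drawn as a single bond in the reactant and in the product alike, and the drawings show no change there apart from the formal charges.

The molecule that supplies C1, S5 and O6 is `CCC/[C:1](C)=[S+:5]/[O-:6]`. Its C1 carries a methyl group and a propyl group and is double-bonded to S5. S5 carries O6, and as drawn S5 has a formal positive charge and O6 a formal negative one. The propyl group is drawn trans to O6 across the double bond, and the methyl group is drawn cis to it.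

The molecule that supplies C3 and C4 is `FC(F)[C:4]#[CH:3]`. Its triple bond joins C3, which carries the one hydrogen, to C4, which carries a difluoromethyl group. Both fluorines are on the carbon attached to C4, and neither is on a reacting atom. In the transition state the reacting atoms C1, S5, O6, C4 and C3 form a ring of five atoms.

The product is `CCC[C@@:1]1(C)[S:5][O:6][C:4](C(F)F)=[CH:3]1`. Its ring runs from C1 through S5, O6, C4 and C3 back to C1, and sulfur and oxygen carry no formal charge. C1 is now a saturated ring carbon that holds the methyl group and the propyl group, and it is drawn as a stereocentre. C3 keeps its hydrogen. C4 keeps the difluoromethyl group and also bears O6, and C3 and C4 are the two ends of the ring's double bond. S5 stands in the ring between C1 and O6.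

For this reaction's class there is a card, counted over 43 reactions that we computed ourselves; as drawn, each is a 1,3-dipolar cycloaddition of a sulfine (a thiocarbonyl oxide) to an alkyne, and each has a path that joins its two ends; all of them are computed here along the path that bonds the substituted carbon of the alkyne to the oxygen end of the dipole, and vary in the group trans to the oxygen on the thiocarbonyl S-oxide's methyl-bearing carbon and in the group on the triple bond. Energies are electronic energies at ωB97M-V/def2-TZVP//B3LYP-D3(BJ)/def2-SVP in the gas phase; a barrier counts from the separated molecules. On the card the middle eight tenths of the barriers run from 18.5 kcal/mol to 23.8 kcal/mol, around a median of 21.2 kcal/mol. Tried on its own members, each left out in turn, the median of the others misses the calculated barrier by 1.7 kcal/mol on the mean; 60% of these estimates lie within two kcal/mol. For this reaction the estimate, the median of the other members, is 21.0 kcal/mol. Calculated, the barrier is 21.5 kcal/mol. Among the card's barriers this one lies inside the span that holds eight of ten. The estimate missed by 0.5 kcal/mol, too low; that is smaller than the card's mean error of 1.7 kcal/mol. At the saddle point, for C1-C3 eight of ten of the card's reactions have 2.06 Å to 2.26 Å, the card estimates 2.11 Å, and the calculation gives 2.20 Å; for O6-C4 eight of ten of the card's reactions have 2.08 Å to 2.44 Å, the card estimates 2.28 Å, and the calculation gives 2.18 Å. Judged by how far the bond changes have come, the transition state is early.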